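`C[C:8](C)=[CH:3]C(F)(F)F.C[C:5](=[O:2])[O:10][OH:7]`

Let us start with what is on the board. The alkene carbon C8 carries two methyl groups, and its partner C3 carries one hydrogen and a trifluoromethyl group. On the peracid, C5 bears a methyl group and a doubly bonded O2, and it is singly bonded to O10. O10 is joined to O7, and O7 holds H7. As drawn, the step reads `C[C:8](C)=[CH:3]C(F)(F)F.C[C:5](=[O:2])[O:10][OH:7]>>C[C:8]1(C)[C@H:3](C(F)(F)F)[O:7]1.C[C:5]([OH:2])=[O:10]`. As drawn, from left to right, this step is an epoxidation of an alkene by a peracid (the Prilezhaev reaction).

We count the changes from the drawing. O7 forms new bonds to C8 and C3, O7-O10 breaks, and O7-H7 breaks while H7-O2 forms. C8-C3 drops to a single bond, O10-C5 gains double-bond character and C5-O2 drops to a single bond.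

What would we expect from these structures alone? The forecaster reasoned that the two methyl groups on C8 should push electron density into the double bond. It reasoned that the trifluoromethyl group on C3 should counteract much of that push. The forecaster judged the peracid to be a moderate electrophile. The forecaster concluded that the barrier should sit somewhat above that of an ordinary alkene. The forecaster expected the weak oxygen-oxygen bond and a carbon-carbon pi bond to be traded for two strong carbon-oxygen sigma bonds and a strong carbonyl, mistakenly counting that carbonyl as a gain when it only replaces the peracid's own. It reasoned that the trifluoromethyl group should weaken the epoxide slightly. The forecaster concluded that the step should run downhill.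

One convention goes on the board: energies are given in electronic energy at ωB97M-V/def2-TZVP//B3LYP-D3(BJ)/def2-SVP in the gas phase and a barrier is counted from the separated molecules, unless something else is named. For this saddle point the calculation gives a barrier that comes to 25.7 kcal/mol in electronic energy above the separated molecules at ωB97M-V/def2-TZVP//B3LYP-D3(BJ)/def2-SVP in the gas phase. The blind forecast of 18.0 kcal/mol for the barrier in electronic energy above the separated molecules at ωB97M-V/def2-TZVP//B3LYP-D3(BJ)/def2-SVP in the gas phase was 7.7 kcal/mol too low.

Now we go through the kinds of energy. With zero-point energy included, we write down a barrier that comes to 25.1 kcal/mol in electronic energy with zero-point energy above the separated molecules at ωB97M-V/def2-TZVP//B3LYP-D3(BJ)/def2-SVP in the gas phase. Enthalpy is next, with a barrier that comes to 25.2 kcal/mol in enthalpy above the separated molecules at ωB97M-V/def2-TZVP//B3LYP-D3(BJ)/def2-SVP in the gas phase. Free energy brings us to a barrier that comes to 35.9 kcal/mol in free energy (harmonic, 1 atm) above the separated molecules at ωB97M-V/def2-TZVP//B3LYP-D3(BJ)/def2-SVP in the gas phase. At B3LYP-D3(BJ)/def2-SVP in the gas phase, free energy (harmonic, 1 atm) in place of electronic energy raises the barrier, counted from the separated molecules, by 10.2 kcal/mol.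

The treatment after Grimme gives each vibration an entropy between that of a harmonic oscillator and that of a free rotor, closer to the rotor the softer the vibration, while zero-point energy and enthalpy stay harmonic. With that treatment we write a barrier that comes to 37.6 kcal/mol in free energy (low modes after Grimme, 1 atm) above the separated molecules at ωB97M-V/def2-TZVP//B3LYP-D3(BJ)/def2-SVP in the gas phase.

Changing the standard state, we come to a barrier that comes to 34.0 kcal/mol in free energy (harmonic, 1 M) above the separated molecules at ωB97M-V/def2-TZVP//B3LYP-D3(BJ)/def2-SVP in the gas phase. The same change on the Grimme treatment leaves us with a barrier that comes to 35.7 kcal/mol in free energy (low modes after Grimme, 1 M) above the separated molecules at ωB97M-V/def2-TZVP//B3LYP-D3(BJ)/def2-SVP in the gas phase.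

Where does the step lead? The step ends in a reaction energy that comes to -53.1 kcal/mol in electronic energy between the minima at the two ends of the path at B3LYP-D3(BJ)/def2-SVP in the gas phase. The path also carries a reaction energy that comes to -54.0 kcal/mol in electronic energy between the minima at the two ends of the path at ωB97M-V/def2-TZVP//B3LYP-D3(BJ)/def2-SVP in the gas phase. Our final entry is a reaction energy that comes to -50.2 kcal/mol in electronic energy between the separate, relaxed molecules of the two sides at ωB97M-V/def2-TZVP//B3LYP-D3(BJ)/def2-SVP in the gas phase. The blind forecast of -50.0 kcal/mol for the reaction energy in electronic energy between the separate, relaxed molecules of the two sides at ωB97M-V/def2-TZVP//B3LYP-D3(BJ)/def2-SVP in the gas phase was 0.2 kcal/mol too high, which counts as a hit.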